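Here are the bonds to watch in `c1cccc(c1)C(=O)[C@H]1[C@H](C)Oc2c(c(c(C)[c:9]([O-:6])c2C1=O)OC)C=O.[Br:8][CH2:1]C=C>>c12C([C@@H](C(=O)c3ccccc3)[C@@H](Oc2c(c(OC)c([c:9]1[O:6][CH2:1]C=C)C)C=O)C)=O.[Br-:8]`: O6-C1 forms and C1-Br8 breaks. Read the structures with me. What does O6 start on? In the substrate O6 is bonded to the ring carbon C9 and carries the negative charge. And C1? It is the methylene carbon of the allyl bromide, bonded to Br8. In the products O6 is bonded to both C9 and C1, and Br8 stands alone as an anion. The aldehyde, methoxy, methyl and benzoyl groups are drawn the same on both sides. As drawn, the step is a substitution of halide by an aryloxide.

Now, what is open? How high is the barrier of this step? Does the answer change with the kind of energy you take? Does it change with the place you count from?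

Let us fix a setting: gas-phase electronic energy is meant, counted from the separate molecules, except where stated. The neural network potential OrbMol v2 supplied both energies and geometries. How high, then? You can quote a 9.7 kcal/mol barrier, in electronic energy, above the separate molecules. The path began from a single starting conformer.

Next, change the kind of energy, going from bare electronic energy straight to free energy. One term needs explaining: treating low modes after Grimme places each vibration's entropy between that of a harmonic oscillator and that of a free rotor, the softer the vibration the closer to the rotor, while zero-point energy and enthalpy stay harmonic. What happens to the number? The barrier counted from the isolated molecules goes up by 13.6 kcal/mol once free energy (low modes after Grimme, at 298 K and 1 atm) takes the place of electronic energy. You can now quote a 23.3 kcal/mol barrier, in free energy, above the separate molecules.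

And where do you count from? The substrate and the allyl bromide offer you two zeros. How far apart do they lie? The electronic barrier is 12.1 kcal/mol higher from the partners' complex than from the separate molecules. For the same saddle point you can quote a 21.8 kcal/mol barrier, in electronic energy, above the partners' complex. Change the kind of energy once more and you have a 21.9 kcal/mol barrier, in free energy, above the two partners' complex. The potential was fitted to ωB97M-V with def2-TZVPD.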